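`O=C(c1ccco1)[CH:5]=[CH2:2].C[C:6](=[O:3])[O:7][OH:4]`

The alkene carbon C5 bears a ketone carbonyl, and the other bond of that carbonyl goes to a furan ring; C2, the other alkene carbon, is a terminal methylene with only hydrogens on it. The oxygen O4 is the outer oxygen of a peroxide chain: it carries H4 and is bonded to O7, and O7 is bonded to the acetyl carbon C6, which also carries the carbonyl oxygen O3. The reaction as drawn is `O=C(c1ccco1)[CH:5]=[CH2:2].C[C:6](=[O:3])[O:7][OH:4]>>O=C(c1ccco1)[C@H:5]1[CH2:2][O:4]1.C[C:6]([OH:3])=[O:7]`. The step drawn here, read from left to right, is an epoxidation of an alkene by a peracid (the Prilezhaev reaction). On the left stand the vinyl ketone `[CH2:2]=[CH:5]C(=O)c1ccco1` and peracetic acid `C[C:6](=[O:3])[O:7][OH:4]`. On the right stand the epoxide `O=C(c1ccco1)[C@H:5]1[CH2:2][O:4]1`, which keeps the furan ketone, and acetic acid `C[C:6](=[O:7])[OH:3]`. New on the product side are C2-O4 and C5-O4, which tie O4 to both alkene carbons and close the epoxide, while C2-C5 drops to a single bond. O4-O7 is gone, and so is O4-H4. H4 passes from O4 to O3, and H4-O3 is a new bond. In acetic acid as drawn, O3 is the hydroxyl oxygen, and C6-O3 drops to a single bond. O7 is now the carbonyl oxygen, and O7-C6 rises to a double bond. A reaction energy is the difference between the separate, relaxed molecules of the two sides; only the level of the energy changes: the geometries are those of B3LYP-D3(BJ)/def2-SVP; all energies are electronic energies in the gas phase. At M06-2X/def2-TZVP this step's reaction energy is -50.3 kcal/mol; at ωB97M-V/def2-TZVP it is -46.4 kcal/mol, a shift of +3.9 kcal/mol. For this class (503 counted steps), shifts run from +2.5 kcal/mol to +3.8 kcal/mol in eight cases of ten, with a median of +3.1 kcal/mol; among those counted, this step lies over that span. With a further step of this class in hand, the class's rule gives its reaction energy at ωB97M-V/def2-TZVP as the one at M06-2X/def2-TZVP plus 3.1 kcal/mol; the margin is 0.7 kcal/mol, that span's farthest reach from its median; it is the shift's spread that the margin measures: how near either level comes to the true value is another matter. Applied to this step, the rule turns -50.3 kcal/mol into -47.2 kcal/mol (plus 3.1 kcal/mol); the value computed at ωB97M-V/def2-TZVP is -46.4 kcal/mol, a gap of 0.8 kcal/mol, outside the margin.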